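`C[N:1]=[N+:2]=[N-:7].COC(=O)O[C:9]1=[CH:6]CCCC1`

Five atoms make up the ring in which the bonds change at the transition state: N1, N2, N7, C9 and C6. The case under discussion is the reaction `C[N:1]=[N+:2]=[N-:7].COC(=O)O[C:9]1=[CH:6]CCCC1>>COC(=O)O[C@@:9]12CCCC[C@@H:6]1[N:1](C)[N:2]=[N:7]2`. As drawn, from left to right, this step is a 1,3-dipolar cycloaddition of an azide to an alkene.

In the azide `C[N:1]=[N+:2]=[N-:7]`, N1 carries the methyl group, N2 stands in the middle of the nitrogen chain with a formal positive charge, and N7 is the terminal atom with a formal negative charge. In the alkene `COC(=O)O[C:9]1=[CH:6]CCCC1`, the double bond C6-C9 lies in a six-membered carbon ring; C9 carries the oxygen of the methyl carbonate group, and C6 carries a hydrogen. Two bonds form, N1-C6 and N7-C9. As drawn, they join the methylated end of the azide chain to the carbon with the hydrogen, and the unsubstituted end to the carbon with the oxygen. The product `COC(=O)O[C@@:9]12CCCC[C@@H:6]1[N:1](C)[N:2]=[N:7]2` holds a new five-membered ring that shares C6 and C9 with the six-membered carbon ring. In that product, C6-C9 drops to a single bond, and N1-N2 drops to a single bond as well.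

The drawn structures settle which atoms end up joined, and the energy of the path remains open. Throughout this discussion, unless the sentence names something else, read every energy as electronic energy at B3LYP-D3(BJ)/def2-SVP in the gas phase and every barrier as measured from the complex of the two partners. Bond orders are Wiberg bond orders in the IAO basis. Three matters call for the calculation: the place of the transition state on the path, its height, and the progress of the bond changes there. The path has a single stage.

Where does the transition state lie? The transition state comes at 41% of the stretch of the path in which the bonds change.

How high does it stand? The calculation gives a barrier of 23.8 kcal/mol above the complex of the two partners, in electronic energy at B3LYP-D3(BJ)/def2-SVP in the gas phase. Beside it stands a barrier of 27.4 kcal/mol above the complex of the two partners, in electronic energy at ωB97M-V/def2-TZVP//B3LYP-D3(BJ)/def2-SVP in the gas phase.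

How far have the bond changes come at the transition state? Judged by how far the bond changes have come at the transition state, 36% on average (under 40% early, over 60% late), the transition state is early; the per cent of the stretch says where it lies on the way, which is another measure.

The bonds to read along the path are N1-C6 and N7-C9. 51% into the stretch of the path in which the bonds change, the electronic energy at B3LYP-D3(BJ)/def2-SVP in the gas phase stands at 22.4 kcal/mol above the complex of the two partners; N1-C6 is 2.04 Å long (bond order 0.48), N7-C9 is 2.02 Å long (0.49).

N1-C6 and N7-C9 remain the bonds to read at the next point. 96% into that stretch the energy stands at -8.6 kcal/mol; N1-C6 is 1.62 Å long (bond order 0.88), N7-C9 is 1.58 Å long (0.91).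

From the point at 96% of that stretch the energy has 10.6 kcal/mol yet to fall to the minimum at the product end of the path. For the step as a whole, the calculation finds a reaction energy that comes to -19.2 kcal/mol between the minima at the two ends of the path, in electronic energy at B3LYP-D3(BJ)/def2-SVP in the gas phase.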